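Here is the step on the board, colleagues: `COC(=O)[CH:1]=[N+:9]=[N-:4].FC(F)[C:5]#[CH:8]>>COC(=O)[C@@H:1]1[N:9]=[N:4][CH:8]=[C:5]1C(F)F`.

Two bonds have to be made, C1-C5 and N4-C8, and no bond has to be broken outright. C1 is the carbon of the diazo compound that carries the ester group and one hydrogen, and N4 is the end nitrogen of that same molecule. On the alkyne, C5 carries the difluoromethyl group and C8 carries the hydrogen. C1-N9 drops to a single bond, and C5-C8, drawn triple on the left, stands as a double bond in the ring on the right. The step drawn here, read from left to right, is a 1,3-dipolar cycloaddition of a diazo compound to an alkyne.

At the saddle point the reacting atoms form a ring of five atoms. We take that saddle point and the minima on both sides as optimised at B3LYP-D3(BJ)/def2-SVP, and every other level we look at today is a single point on those structures. What is open? How high is the barrier at each of these levels, what does the reaction energy come to, and how far does each number differ from one level to the next? We need a convention on the board. The level is B3LYP-D3(BJ)/def2-SVP in the gas phase and the energies are given in electronic energy, unless something else is named; a barrier is counted from the separated molecules.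

We start where the structures were found, and there the step has an 11.6 kcal/mol barrier above the separated molecules, in electronic energy at B3LYP-D3(BJ)/def2-SVP in the gas phase. Next on the board goes the first single point, which carries a 10.9 kcal/mol barrier above the separated molecules, in electronic energy at PBE0-D3(BJ)/def2-SVP//B3LYP-D3(BJ)/def2-SVP in the gas phase. We keep that functional and change the basis set, and we write down a 13.9 kcal/mol barrier above the separated molecules, in electronic energy at PBE0-D3(BJ)/def2-TZVP//B3LYP-D3(BJ)/def2-SVP in the gas phase. A different functional on the first basis set gives the step a 14.8 kcal/mol barrier above the separated molecules, in electronic energy at ωB97X-D/def2-SVP//B3LYP-D3(BJ)/def2-SVP in the gas phase. With the second basis set under that functional, the entry is an 18.6 kcal/mol barrier above the separated molecules, in electronic energy at ωB97X-D/def2-TZVP//B3LYP-D3(BJ)/def2-SVP in the gas phase.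

Now the two ends of the path, with the saddle point left aside. What does the step come to from end to end? In the same order, we begin with a reaction energy between the separate, relaxed molecules of the two sides, in electronic energy at B3LYP-D3(BJ)/def2-SVP in the gas phase that comes to -50.4 kcal/mol. Then comes a reaction energy between the separate, relaxed molecules of the two sides, in electronic energy at PBE0-D3(BJ)/def2-SVP//B3LYP-D3(BJ)/def2-SVP in the gas phase that comes to -58.9 kcal/mol. Beside it we place a reaction energy between the separate, relaxed molecules of the two sides, in electronic energy at PBE0-D3(BJ)/def2-TZVP//B3LYP-D3(BJ)/def2-SVP in the gas phase that comes to -54.4 kcal/mol. The board also takes a reaction energy between the separate, relaxed molecules of the two sides, in electronic energy at ωB97X-D/def2-SVP//B3LYP-D3(BJ)/def2-SVP in the gas phase that comes to -56.4 kcal/mol. The closing entry of this column is a reaction energy between the separate, relaxed molecules of the two sides, in electronic energy at ωB97X-D/def2-TZVP//B3LYP-D3(BJ)/def2-SVP in the gas phase that comes to -50.3 kcal/mol.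

Back to the barriers. How far does each single point stand from the level of the optimisation? We go through the four of them in the order we used. For the first of them, in electronic energy in the gas phase, the change from B3LYP-D3(BJ)/def2-SVP to PBE0-D3(BJ)/def2-SVP//B3LYP-D3(BJ)/def2-SVP moves the barrier, counted from the separated molecules, by 0.7 kcal/mol, which counts as about the same. For the second, in electronic energy in the gas phase, the change from B3LYP-D3(BJ)/def2-SVP to PBE0-D3(BJ)/def2-TZVP//B3LYP-D3(BJ)/def2-SVP raises the barrier, counted from the separated molecules, by 2.3 kcal/mol. For the third, in electronic energy in the gas phase, the change from B3LYP-D3(BJ)/def2-SVP to ωB97X-D/def2-SVP//B3LYP-D3(BJ)/def2-SVP raises the barrier, counted from the separated molecules, by 3.2 kcal/mol. For the fourth, in electronic energy in the gas phase, the change from B3LYP-D3(BJ)/def2-SVP to ωB97X-D/def2-TZVP//B3LYP-D3(BJ)/def2-SVP raises the barrier, counted from the separated molecules, by 7.0 kcal/mol.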